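In `F[C@:8]1(CC2CC2)[N:7]=[N:6]1>>F[C:8]CC1CC1.[N:7]#[N:6]`, the bonds to name are C8-N7 and C8-N6. As drawn, from left to right, this step is a loss of dinitrogen from a diazirine to a carbene. On the left stands one molecule, `F[C:8]1(CC2CC2)[N:7]=[N:6]1`, a three-membered ring of C8, N7 and N6 in which N7 and N6 are joined by a double bond. C8 is the ring's one carbon atom, and it carries a fluorine atom and a cyclopropylmethyl group; the drawing has a stereo mark at this centre only because the labels tell the two equivalent nitrogen atoms apart. On the right stand two molecules. One is `F[C:8]CC1CC1`, whose C8 has two bonds and no marked configuration. The other is dinitrogen, `[N:7]#[N:6]`, with N7 and N6 joined by a triple bond. C8-N7 and C8-N6 both break in the same step, and the ring is gone on the product side. No bond between previously unconnected atoms appears there. N7-N6 is present on both sides, drawn double on the left and triple on the right. No atom carries a formal charge on either side.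

Everything here is at B3LYP-D3(BJ)/def2-SVP in the gas phase, the geometries and harmonic frequencies too; in this class one molecule becomes two; both reaction energies are taken between the separate, relaxed molecules of the two sides, the reactant side's energy being taken off the product side's; 298.15 K, every species an ideal gas at 1 atm. In electronic energy the reaction energy is 14.6 kcal/mol, in free energy -0.3 kcal/mol: this step's correction comes to -14.9 kcal/mol. -11.9 kcal/mol is the entropy term by itself: splitting one molecule into two trades vibration for translation and rotation; zero-point energy and thermal enthalpy make up the other -3.0 kcal/mol of the correction. Leaving the class aside and counting all 8,144 computed steps in which one molecule becomes two, none larger than 24 non-hydrogen atoms, the correction has a median of -15.1 kcal/mol, and four in five lie between -17.1 kcal/mol and -13.3 kcal/mol; without a class to go by, the estimate is the electronic reaction energy less 15.1 kcal/mol, give or take 2.0 kcal/mol. The margin is too narrow for some kinds of splitting, though, which take off about 18 kcal/mol. Within the class, over 107 counted steps, the correction has its median at -14.3 kcal/mol; -14.8 kcal/mol to -12.9 kcal/mol holds four of five; this step's own correction lies under that range. With the class known, take 14.3 kcal/mol off a further step's electronic reaction energy to get the one in free energy, with a margin of 1.4 kcal/mol (how far that range reaches from its median); the margins told here describe the correction's spread, not the reaction energy's accuracy. For this step the count of molecules alone leads to -0.5 kcal/mol, the calculation to -0.3 kcal/mol: a gap of 0.2 kcal/mol, inside the count's margin of 2.0 kcal/mol. By the class's rule the estimate is 14.6 kcal/mol less 14.3 kcal/mol, or 0.3 kcal/mol: a gap of 0.6 kcal/mol to the computed -0.3 kcal/mol, inside that rule's margin of 1.4 kcal/mol; on this step the rule by the count of molecules is the closer of the two; a step beyond the end of the class's range that lies nearer the median can still lie inside the class's margin, which is that range's longer side. B3LYP-D3(BJ)/def2-SVP puts this step's electronic reaction energy too high: on the same geometries ωB97M-V/def2-TZVP gives +8.5 kcal/mol.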